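`CC(C)[N+:2](=[CH2:3])[CH-:7][CH:8]=[C:6](C)[CH3:9]>>CC(C)[N:2]([CH3:3])/[CH:7]=[CH:8]\[C:6](C)=[CH2:9]`

`C[C:6](=[CH:8][CH-:7][N+:2](c1ccc([N+](=O)[O-])cc1)=[CH2:3])[CH3:9]>>C[C:6](/[CH:8]=[CH:7]\[N:2](c1ccc([N+](=O)[O-])cc1)[CH3:3])=[CH2:9]`

The two reactions shown share their class: either one, taken from left to right as drawn, is a [1,6] shift of hydrogen from a methyl group, cis to the dipole on the far carbon of the vinyl group, to the methylene end of a vinyl azomethine ylide, giving an N-methyl-1-aminodiene.

Both reactions rest on one labelled framework: N2 is bonded to C3 and C7, C7 to C8, C8 to C6, and C6 to C9 and to a second methyl group, with H9 on C9. On the left-hand side of each reaction stands a vinyl azomethine ylide: N2 carries a formal positive charge and a double bond to the methylene carbon C3, C7 carries a formal negative charge, and C8 is doubly bonded to C6. On the right-hand side stands an aminodiene: C3 is a methyl carbon on an uncharged N2, and C9 is a methylene end. The right-hand side has the bond H9-C3, which the left-hand side lacks, and H9-C9 breaks. Among the remaining bonds, C9-C6 rises to a double bond and C8-C7 rises to a double bond, whereas C6-C8 drops to a single bond and N2-C3 drops to a single bond.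

The one group that changes is the third substituent on N2: an isopropyl group in the isopropyl member, a 4-nitrophenyl group in the 4-nitrophenyl member. On both sides of each reaction this group sits directly on N2, an atom whose bond to C3 changes. From N2, C3 is one bond away, and C9 is four bonds away along the chain through C7, C8 and C6. In the 4-nitrophenyl member a ring carbon is bonded to N2, and the nitro group stands at the ring position opposite that carbon.

Neither the kind of energy nor the level changes: each number is an electronic reaction energy at B3LYP-D3(BJ)/def2-SVP; structures are not part of the comparison: reactants and products are the gas-phase ones in both media; a difference of 1.0 kcal/mol or less is too close to call; above that, the lower reaction energy is the more negative or less positive one; both reaction energies are defined alike: the difference between the reactant and the product, each at its lowest located minimum, with the left-hand side subtracted.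

The isopropyl member has a reaction energy of -18.1 kcal/mol in the gas phase, the 4-nitrophenyl member one of -28.4 kcal/mol: the 4-nitrophenyl member is lower in reaction energy by 10.3 kcal/mol.

The reaction energies in a conductor-like polarizable continuum model of acetonitrile are -17.4 kcal/mol (the isopropyl member) and -29.7 kcal/mol (the 4-nitrophenyl member): the 4-nitrophenyl member is lower in reaction energy by 12.3 kcal/mol.

The difference, the 4-nitrophenyl member's reaction energy less the isopropyl member's, is what a formal exchange would cost or give: the 4-nitrophenyl member's reaction forwards together with the isopropyl member's backwards.

Between the gas phase and the conductor-like model of acetonitrile the shifts in reaction energy are +0.7 kcal/mol for the isopropyl member, -1.3 kcal/mol for the 4-nitrophenyl member; with its sign, the difference is -10.3 kcal/mol before and -12.3 kcal/mol after the change, 2.0 kcal/mol apart.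

From 63 reactions of this class 58 pairs were formed and counted: 1.3 kcal/mol is the median size of a difference's change, 0.8 kcal/mol that of a reaction energy's shift; in eight pairs out of ten the change is 2.0 kcal/mol or less; of 51 pairs with a lower member in the gas phase, that member is still the lower in the conductor-like model of acetonitrile in 51, the other one in none, and the call is too close in none; this pair is one of the pairs counted for the class.

Looking ahead to the next pair of this class, take the difference as it stands in the gas phase and use that value in the conductor-like model of acetonitrile: eight pairs out of ten stay within 2.0 kcal/mol; of the 51 ranked pairs the ranking survives in 51; single reaction energies are shifted no more than differences in this class: 0.8 kcal/mol against 1.3 kcal/mol in the median; whether the continuum model is right in itself, these counts do not say.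

In this pair the difference changes by 2.0 kcal/mol, within the rule's 2.0 kcal/mol; the 4-nitrophenyl member stays the lower member, in the gas phase and in the conductor-like model of acetonitrile.

How often such an estimate holds was counted on some computed cases of the class; for further cases it may hold less often.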